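How far along its path does the saddle point of this step lie, and does the step go with its class on that count? At the reactant end of the path, before any bond has started to change, the step stands as drawn: `C1CC1[C:9]([CH:8]=[C:6]=[O:4])=[O:5].CO[C:1]#[CH:2]>>CO[c:1]1[c:6](=[O:4])[cH:8][c:9](C2CC2)[o:5][cH:2]1`. As drawn, from left to right, this step is a [4+2] cycloaddition of an alpha-oxoketene with an alkyne to a 4H-pyran-4-one.

At this end there are two molecules, with no bond between them. The alpha-oxoketene `[O:4]=[C:6]=[CH:8][C:9](=[O:5])C1CC1` holds a chain of reacting atoms. O5 is the ketone oxygen on C9, and C9 is bonded to C8. C8 carries one hydrogen and is double-bonded to the ketene carbon C6, which holds O4 as its oxygen. C9 also bears a cyclopropyl group, and none of that group's bonds is among those that change. The alkyne `[CH:2]#[C:1]OC` has a triple bond between C1 and C2. C1 bears a methoxy group through its oxygen, and C2 is the terminal carbon, with one hydrogen.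

Two bonds form, each joining one end of the chain to one carbon of the alkyne. O5-C2 forms between the ketone oxygen and the terminal alkyne carbon. C6-C1 forms between the ketene carbon and the carbon that bears the methoxy group. As drawn, no bond breaks: every other change is a change of bond order. O5-C9 drops to a single bond. C9-C8 rises to a double bond. C8-C6 drops to a single bond. C2-C1, triple in the alkyne, is a double bond in the product.

The product is `CO[c:1]1[cH:2][o:5][c:9](C2CC2)[cH:8][c:6]1=[O:4]`, and its drawn ring has six atoms. Read round that ring, the atoms run O5, C9, C8, C6, C1, C2 and then back to O5. C6 carries O4 as a carbonyl oxygen, and C1, right beside it, keeps the methoxy group. C9, right beside the ring oxygen O5, keeps the cyclopropyl group. C8 and C2 each keep their one hydrogen.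

Energies are electronic, at B3LYP-D3(BJ)/def2-SVP in the gas phase, counted from the complex of the two partners; how far a bond has come means the share made of its change in Wiberg bond order between the path's two ends. This step's barrier is 22.7 kcal/mol and its reaction energy -59.7 kcal/mol. The saddle point in numbers: O5-C2 2.18 Å (bond order 0.20) and C6-C1 2.15 Å (bond order 0.28). 23%: so far, on the mean, the two forming bonds have come at the saddle point; over 286 steps of the class, computed alike, the median is 24%, and the middle eight tenths run from 15% to 27%: this step lies inside that span. These steps split at their median reaction energy, -58.4 kcal/mol: the more downhill half has its saddle points at a median of 23%, the other half at 25%: in this class the bonds have come less far at the saddle points of the more downhill steps; this step is of the more downhill half. Three classes computed alike, in the order of their median reaction energies, each with that median and with the median of how far the bonds have come at its saddle points: this step's own class, 286 steps: -58.4 kcal/mol, 24%; 195 steps of the kind a rearrangement of an isocyanide to a nitrile: -19.3 kcal/mol, 61%; 31 steps of the kind a 1,3-dipolar cycloaddition of a nitrone to a carbonyl group: -6.6 kcal/mol, 47%. In 0 of every 100 steps of this step's class the bond that stands in O5-C2's place is further along at the saddle point than the one in C6-C1's, in 66 the other way round; in 34 the two are level or no call can be made; for this step no call can be made. A next step of this step's class has 9 points to allow for around the class's median: eight of ten or more of its steps keep within that; less far the more downhill that next step is.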